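Two new bonds have to be made in `FC(F)(F)O/[C:4](=[CH:5]\CCC[CH:3]=[CH2:1])[CH:8]=[CH2:2]>>FC(F)(F)O[C:4]1=[CH:8][CH2:2][CH2:1][C@H:3]2CCC[C@@H:5]21`: C5-C3 and C2-C1. C5-C4 drops to a single bond, C8-C2 drops to a single bond and C3-C1 drops to a single bond, while C4-C8 rises to a double bond. The new six-membered ring holds C5, C4, C8, C2, C1 and C3. The chain of three methylene groups that links C5 to C3 closes a five-membered ring in the product, and the trifluoromethoxy group stays on C4.

The step drawn here, read from left to right, is an intramolecular Diels-Alder reaction.

Where was the geometry found? The saddle point and the minima on both sides were optimised at B3LYP-D3(BJ)/def2-SVP, and the ring fusion at the saddle point is trans. Every other level here is a single point on those geometries. What is open is how high the barrier stands at each level, and what each level gives for the reaction energy.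

Unless something else is named, barriers are counted from the reactant at its lowest located minimum and given in electronic energy, in the gas phase, at B3LYP-D3(BJ)/def2-SVP. Here the calculation gives a 22.4 kcal/mol barrier at B3LYP-D3(BJ)/def2-SVP in the gas phase, in electronic energy, above the reactant at its lowest located minimum. Beside it stands a -33.5 kcal/mol reaction energy at B3LYP-D3(BJ)/def2-SVP in the gas phase, in electronic energy, between the reactant and the product, each at its lowest located minimum.

What does B3LYP/def2-SVP give for the same step? This single point yields a 27.6 kcal/mol barrier at B3LYP/def2-SVP//B3LYP-D3(BJ)/def2-SVP in the gas phase, in electronic energy, above the reactant at its lowest located minimum. Next comes a -30.9 kcal/mol reaction energy at B3LYP/def2-SVP//B3LYP-D3(BJ)/def2-SVP in the gas phase, in electronic energy, between the reactant and the product, each at its lowest located minimum. Going from B3LYP-D3(BJ)/def2-SVP to B3LYP/def2-SVP//B3LYP-D3(BJ)/def2-SVP, in electronic energy in the gas phase, raises the barrier, counted from the reactant at its lowest located minimum, by 5.2 kcal/mol.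

How do the numbers stand at M06-2X/6-31G(d)? That single point yields a 23.9 kcal/mol barrier at M06-2X/6-31G(d)//B3LYP-D3(BJ)/def2-SVP in the gas phase, in electronic energy, above the reactant at its lowest located minimum. With it comes a -39.5 kcal/mol reaction energy at M06-2X/6-31G(d)//B3LYP-D3(BJ)/def2-SVP in the gas phase, in electronic energy, between the reactant and the product, each at its lowest located minimum. Going from B3LYP-D3(BJ)/def2-SVP to M06-2X/6-31G(d)//B3LYP-D3(BJ)/def2-SVP, in electronic energy in the gas phase, raises the barrier, counted from the reactant at its lowest located minimum, by 1.5 kcal/mol.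

And with the basis set of M06-2X/6-311+G(d,p)? The step now has a 25.8 kcal/mol barrier at M06-2X/6-311+G(d,p)//B3LYP-D3(BJ)/def2-SVP in the gas phase, in electronic energy, above the reactant at its lowest located minimum. Its companion is a -35.3 kcal/mol reaction energy at M06-2X/6-311+G(d,p)//B3LYP-D3(BJ)/def2-SVP in the gas phase, in electronic energy, between the reactant and the product, each at its lowest located minimum. Going from B3LYP-D3(BJ)/def2-SVP to M06-2X/6-311+G(d,p)//B3LYP-D3(BJ)/def2-SVP, in electronic energy in the gas phase, raises the barrier, counted from the reactant at its lowest located minimum, by 3.4 kcal/mol.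

Two levels remain, and PBE0-D3(BJ)/def2-SVP is the next to settle. It yields a 20.0 kcal/mol barrier at PBE0-D3(BJ)/def2-SVP//B3LYP-D3(BJ)/def2-SVP in the gas phase, in electronic energy, above the reactant at its lowest located minimum. Alongside stands a -44.3 kcal/mol reaction energy at PBE0-D3(BJ)/def2-SVP//B3LYP-D3(BJ)/def2-SVP in the gas phase, in electronic energy, between the reactant and the product, each at its lowest located minimum. Going from B3LYP-D3(BJ)/def2-SVP to PBE0-D3(BJ)/def2-SVP//B3LYP-D3(BJ)/def2-SVP, in electronic energy in the gas phase, lowers the barrier, counted from the reactant at its lowest located minimum, by 2.4 kcal/mol.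

What, finally, does PBE0-D3(BJ)/def2-TZVP give? The last single point yields a 21.7 kcal/mol barrier at PBE0-D3(BJ)/def2-TZVP//B3LYP-D3(BJ)/def2-SVP in the gas phase, in electronic energy, above the reactant at its lowest located minimum. Its partner is a -40.5 kcal/mol reaction energy at PBE0-D3(BJ)/def2-TZVP//B3LYP-D3(BJ)/def2-SVP in the gas phase, in electronic energy, between the reactant and the product, each at its lowest located minimum. Going from B3LYP-D3(BJ)/def2-SVP to PBE0-D3(BJ)/def2-TZVP//B3LYP-D3(BJ)/def2-SVP, in electronic energy in the gas phase, moves the barrier, counted from the reactant at its lowest located minimum, by 0.7 kcal/mol: the two values count as about the same.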